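`CC(C)c1cccc[n:5]1.[CH3:6][Br:2]`

N5-C6 has to form and C6-Br2 has to break in `CC(C)c1cccc[n:5]1.[CH3:6][Br:2]>>CC(C)c1cccc[n+:5]1[CH3:6].[Br-:2]`. As drawn, from left to right, this step is a Menshutkin-type alkylation of an azine at nitrogen by an alkyl halide. A sceptic starts with what the drawing alone can vouch for. The ring on the left has six atoms, five carbons and one nitrogen, and an isopropyl group stands on one ring carbon. That carbon is bonded to N5, the ring nitrogen. On the left N5 has no formal charge and no bond to C6. C6 is the carbon of the methyl bromide molecule, with three hydrogens and Br2 around it. On the right N5 bears a positive formal charge and carries C6 as a methyl group. Br2 stands alone on the right with a negative formal charge. The isopropyl group and the ring carbons keep their bonds as drawn. Only two bonds are on the list, then, and both meet at C6.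

That much is bookkeeping. A drawing of the two ends vouches for nothing between them, and the path itself has to be inspected atom by atom. Before any figure, the terms: energies are given in electronic energy at B3LYP-D3(BJ)/ma-def2-SVP (with p functions on hydrogen) in a conductor-like polarizable continuum model of acetonitrile, unless something else is named, and a barrier is counted from the complex of the two partners; the geometries were optimised in that medium too. Bond orders are Wiberg bond orders in the IAO basis. The path has a single stage.

Start at C6, the atom that both changing bonds share. How long are N5-C6 and C6-Br2 on the way up, and what bond orders do they carry? 25% into the stretch of the path in which the bonds change, the electronic energy at B3LYP-D3(BJ)/ma-def2-SVP (with p functions on hydrogen) in a conductor-like polarizable continuum model of acetonitrile stands at 9.8 kcal/mol above the complex of the two partners; N5-C6 is 2.38 Å long (bond order 0.15), C6-Br2 is 2.20 Å long (0.78).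

C6 stays the atom to watch. Where does the transition state lie? The transition state comes at 44% of the stretch of the path in which the bonds change. Judged by how far the bond changes have come at the transition state, 39% on average (under 40% early, over 60% late), the transition state is early; the per cent of the stretch says where it lies on the way, which is another measure. How high is the pass over which C6 changes partners? The calculation gives a barrier of 12.8 kcal/mol in electronic energy above the complex of the two partners at B3LYP-D3(BJ)/ma-def2-SVP (with p functions on hydrogen) in a conductor-like polarizable continuum model of acetonitrile. The same pass has a barrier of 17.6 kcal/mol in electronic energy above the complex of the two partners at ωB97M-V/def2-TZVP//B3LYP-D3(BJ)/ma-def2-SVP (with p functions on hydrogen) in a conductor-like polarizable continuum model of acetonitrile.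

Now look at Br2 and N5 again. What bond orders do N5-C6 and C6-Br2 carry on the way down? 96% into the stretch of the path in which the bonds change, the electronic energy at B3LYP-D3(BJ)/ma-def2-SVP (with p functions on hydrogen) in a conductor-like polarizable continuum model of acetonitrile stands at 13.5 kcal/mol below the complex of the two partners; N5-C6 is 1.61 Å long (bond order 0.87), C6-Br2 is 2.91 Å long (0.06). The point at 96% of that stretch is not the path's end: its energy stands 9.9 kcal/mol above the minimum at the product end of the path. The path has a reaction energy of -23.4 kcal/mol in electronic energy between the minima at the two ends of the path at B3LYP-D3(BJ)/ma-def2-SVP (with p functions on hydrogen) in a conductor-like polarizable continuum model of acetonitrile.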